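`C[S@:7](=[O:8])[S:1][CH2:2]C1CC1`

A methyl group and a doubly bonded O8 sit on S7, a cyclopropyl group and two hydrogens, one of them H2, sit on C2, and S1 links S7 to C2. The whole step is drawn as `C[S@:7](=[O:8])[S:1][CH2:2]C1CC1>>C[S:7][OH:8].C1CC1[CH:2]=[S:1]`. The step drawn here, read from left to right, is a syn elimination of a thiosulfinate over five centres, giving a thiocarbonyl compound and a sulfenic acid. The left side is one molecule, `C[S@:7](=[O:8])[S:1][CH2:2]C1CC1`, with a stereocentre at S7. The right side holds two molecules. The sulfenic acid, `C[S:7][OH:8]`, has the methyl group on S7, S7 bonded to O8, and the former H2 on O8. The thiocarbonyl compound, `[S:1]=[CH:2]C1CC1`, has C2 doubly bonded to S1, with the cyclopropyl group and one hydrogen on C2. H2 passes from C2 to O8: H2-O8 is the new bond and H2-C2 is lost. S1-S7 breaks, which puts S1 and S7 in separate molecules. C2-S1 rises to a double bond, and S7-O8 drops to a single bond. The two levels differ in how the energy is computed, not in the structures: the geometries are those of B3LYP-D3(BJ)/def2-SVP; reaction energies are differences between the separate, relaxed molecules of the two sides; electronic energies in the gas phase are used throughout. From M06-2X/def2-TZVP to ωB97M-V/def2-TZVP this step's reaction energy goes from 17.1 kcal/mol to 18.7 kcal/mol, a shift of +1.6 kcal/mol. Within the class, over 96 counted steps, shifts run from +0.9 kcal/mol to +2.0 kcal/mol in eight cases of ten, with a median of +1.5 kcal/mol; among those counted, this step lies inside that span. For a further step of this class, the class's rule gives that step's reaction energy at ωB97M-V/def2-TZVP as the one at M06-2X/def2-TZVP plus 1.5 kcal/mol, with a margin of 0.6 kcal/mol, as far as that span reaches from the median; it is the shift's spread that the margin measures: how near either level comes to the true value is another matter. This step by the rule: 17.1 kcal/mol plus 1.5 kcal/mol comes to 18.6 kcal/mol, where ωB97M-V/def2-TZVP gives 18.7 kcal/mol, 0.1 kcal/mol away, inside the margin; the rule aside, 1.6 kcal/mol separates the value at M06-2X/def2-TZVP from the value at ωB97M-V/def2-TZVP.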